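I start from the drawing, `C[C:1]([CH:8]=[CH2:5])=[CH2:2].O=[N+]([O-])[C:7]#[C:9]C(F)(F)F>>C[C:1]1=[CH:8][CH2:5][C:9](C(F)(F)F)=[C:7]([N+](=O)[O-])[CH2:2]1`. C7 carries the nitro group. C9 carries the trifluoromethyl group. Those two alkyne carbons are reacting atoms, and each holds its group throughout. Two bonds form, C5-C9 and C2-C7. C1-C2 drops to a single bond. C5-C8 drops to a single bond as well, C7-C9 drops from a triple to a double bond, and C8-C1 rises to a double bond.

The second diene is `[CH2:5]=[CH:8][C:1](=[CH2:2])c1ccc(F)cc1`. I see one change: the group on C1, methyl in one member and 4-fluorophenyl in the other. C1 forms neither new bond. It stands next to C2, and C2 forms a new bond. The change therefore sits one atom away from a forming bond.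

What will this group do to the barrier? The forecaster reasoned that positive character would develop across the diene on the way to the transition state. The forecaster argued that a group able to delocalize positive charge at C1 would stabilize that transition state. The forecaster judged that an aryl ring would do this better than a methyl group. The forecaster thought that the para fluorine would temper the ring and leave it the better donor. The forecaster also reasoned that the ring would stabilize the starting diene by conjugation, and that part of this conjugation would be disturbed on the way to the transition state. That loss was expected to cancel part of the benefit. The forecaster concluded that the 4-fluorophenyl member would have the lower barrier, and it named a figure for the gap.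

Unless something else is named, barriers are counted from the separated molecules and given in electronic energy, in the gas phase, at ωB97M-V/def2-TZVP//B3LYP-D3(BJ)/def2-SVP. The blind forecast that the 4-fluorophenyl member would have the lower barrier holds: the barrier in electronic energy above the separated molecules at ωB97M-V/def2-TZVP//B3LYP-D3(BJ)/def2-SVP in the gas phase for the methyl member, 8.1 kcal/mol, is higher than that for the 4-fluorophenyl member, 6.6 kcal/mol. Concerning the size of the gap, the blind forecast of 1.5 kcal/mol for the gap by which the 4-fluorophenyl member would lie below the other, both barriers taken in electronic energy above the separated molecules at ωB97M-V/def2-TZVP//B3LYP-D3(BJ)/def2-SVP in the gas phase, came out exactly right, which counts as a hit. From one member to the other, the barrier in electronic energy above the separated molecules at ωB97M-V/def2-TZVP//B3LYP-D3(BJ)/def2-SVP in the gas phase of the 4-fluorophenyl member lies 1.5 kcal/mol below that of the methyl member.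

Now I look inside each transition state. C2 is bonded to C1, the carrier of the group. I therefore ask about C2-C7 and then about C5-C9. Bond orders are Wiberg bond orders in the IAO basis, at B3LYP-D3(BJ)/def2-SVP. At the transition state of the methyl member, C5-C9 and C2-C7 are about equally far along. At the transition state of the 4-fluorophenyl member, C2-C7 and C5-C9 are about equally far along. The two members are about the same in the mean share of their change in bond order that the two forming bonds have made, the share of its change in bond order that C5-C9 has made, the share of its change in bond order that C2-C7 has made and the synchronicity, all at the transition state. On the position along the path, the transition state is early in both members.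

Now I go to the end of the step. The products are `CC1=CCC(C(F)(F)F)=C([N+](=O)[O-])C1` and `O=[N+]([O-])C1=C(C(F)(F)F)CC=C(c2ccc(F)cc2)C1`, each with a six-membered carbon ring. For the energy of the whole step, the reaction energy in electronic energy between the separate, relaxed molecules of the two sides at ωB97M-V/def2-TZVP//B3LYP-D3(BJ)/def2-SVP in the gas phase for the methyl member, -87.3 kcal/mol, and that for the 4-fluorophenyl member, -87.3 kcal/mol, are about the same.

One more pair of barriers remains. The barrier in electronic energy above the separated molecules at B3LYP-D3(BJ)/def2-SVP in the gas phase for the 4-fluorophenyl member, 0.1 kcal/mol, is lower than that for the methyl member, 2.8 kcal/mol.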